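I start with what the forecaster could see. It had the two drawn structures, the list of bonds that change, the method and the medium. It had no energy, no distance, no bond order. I put myself in the same seat.

The reactant is `CC(=O)O/[CH:5]=[CH:7]\[CH2:8][O:4][CH:3]=[CH2:1]`. The product is `CC(=O)O[C@@H:5]([CH2:1][CH:3]=[O:4])[CH:7]=[CH2:8]`. I read the atoms off one by one. C1 and C3 are the vinyl group on the ether oxygen O4. O4 is joined to the methylene carbon C8. C8 is joined to C7, and C7 is doubly bonded to C5. C5 bears the acetoxy group, and the double bond there is drawn cis. In the product C1 is attached to C5 and O4 is no longer attached to C8. I commit to that: C1-C5 forms, O4-C8 breaks. The drawn double bonds move too. C3-O4 rises to a double bond, and so does C8-C7. C1-C3 drops to a single bond, and C7-C5 does likewise. The six reacting atoms form a ring at the transition state, and the shape asked about is the chair.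

Now the forecaster's reasoning on the barrier. The forecaster reasoned that the oxygen substituent on C5 should feed electron density into the new bond and ease the shift somewhat. It reasoned that the cis geometry would push the acetoxy group into a pseudoaxial place in the chair, and that this cost would cancel the help. The barrier was therefore expected to lie close to that of an unsubstituted allyl vinyl ether.

Next its geometry. The forecaster thought that the carbon-oxygen bond would be the weaker partner and that its breaking should run somewhat beyond the making of the carbon-carbon bond. It reasoned that the substituent on C5 would open the ring of reacting atoms a little further. Both distances were expected to lie roughly midway between bonded and separated, so the forecaster judged that the transition state would be central.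

That is the forecast. I turn to the calculation, and geometry comes up as my opening question. How long is the new carbon-carbon contact at the saddle point? The optimised structure has a C1-C5 distance of 2.36 Å at the transition state, against a C1-C5 distance of 1.54 Å at the product end of the path. On that contact, the blind forecast of 2.25 Å for C1-C5 at the transition state is 0.11 Å shorter than the calculated value and counts as a hit.

I move to the ether bond. It starts from an O4-C8 distance of 1.43 Å at the reactant end of the path. At the saddle point I find an O4-C8 distance of 1.96 Å at the transition state. The forecast of 1.95 Å for O4-C8 is 0.01 Å shorter than the calculated value and counts as a hit.

Lengths are one view of the saddle point. Bond orders are another, and I need a convention for them: bond orders are Wiberg bond orders in the IAO basis and charges are IAO charges, at B3LYP-D3(BJ)/def2-SVP. In the calculation C1-C5 stands at 30% of its change in bond order at the transition state, and O4-C8 stands at 56% of its change in bond order. Over both bonds, the two forming and breaking bonds have made 43% of their change in bond order on average. As for where the saddle point lies, the blind forecast that the transition state would be central holds: the saddle point is central.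

The height is still open. How high is the climb? I fix the convention once: barriers are counted from the minimum at the reactant end of the path; unless something else is named they are given in electronic energy, in the gas phase, at ωB97M-V/def2-TZVP//B3LYP-D3(BJ)/def2-SVP. The end of the path comes out with a -17.8 kcal/mol reaction energy in electronic energy between the minima at the two ends of the path at ωB97M-V/def2-TZVP//B3LYP-D3(BJ)/def2-SVP in the gas phase. For the climb itself the calculation gives a barrier in electronic energy above the minimum at the reactant end of the path at ωB97M-V/def2-TZVP//B3LYP-D3(BJ)/def2-SVP in the gas phase that comes to 31.3 kcal/mol. Set against that number, the blind forecast of 27.0 kcal/mol for the barrier in electronic energy above the minimum at the reactant end of the path at ωB97M-V/def2-TZVP//B3LYP-D3(BJ)/def2-SVP in the gas phase lies 4.3 kcal/mol under the calculated value.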